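The forecaster saw the two drawn sides of the reaction, the list of bonds that change and the setting of the calculation, and it saw none of the computed lengths, bond orders or energies. The reactants are ethene, `[CH2:3]=[CH2:7]`, and a saturated partner, `C[CH:1](O)[CH:4](N)O`. In the saturated partner C1 bears a methyl group, a hydroxyl group and H1, while its neighbour C4 bears an amino group, a hydroxyl group and H4. The products are ethane, `[CH3:7][CH3:3]`, and an alkene, `C/[C:1](O)=[C:4](/N)O`. Between the two drawn sides C4-H4 breaks and C1-H1 breaks, C7-H4 forms and C3-H1 forms. In the drawn structures C4-C1 rises to a double bond and C7-C3 drops to a single bond. The six reacting atoms C1, H1, C3, C7, H4 and C4 form a ring at the transition state.

The forecaster reasoned from the unsubstituted parent reaction of ethane with ethene, whose barrier it thought to be high. The lone-pair groups next to the breaking bonds were expected to weaken those bonds and to make the two hydrogens hydride-like. The forecaster argued that C4 should release H4 the more readily, since it carries both an amino and a hydroxyl group. C1 has a single hydroxyl group, so H1 was expected to stay closer to C1 than to C3 at the saddle point. On that reasoning C1-H1 should be stretched only a little there, and C3-H1 should remain long. For the barrier, the forecaster assumed that the donor groups and the attraction between the two partners at the saddle point would bring the value below that of the parent. The forecaster also expected the substituted alkene to be stabilised against ethene, so that the step would release energy. From that release it judged that the transition state would be early.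

Bond orders (Wiberg, IAO basis) and IAO charges are ours, at B3LYP-D3(BJ)/def2-SVP on the geometries of the RGD1 data set. The saddle point and the energies are that set's own: electronic energies at B3LYP-D3/TZVP in the gas phase, each side as the set optimised it, each molecule on its own. The set assigned the saddle point to this reaction with a trained classifier, and it reports no path followed from it at a DFT level.

The hydrogen to ask about is H1, between C1 and C3. On the side of ethene the optimised saddle point has C3-H1 measuring 1.28 Å at the transition state, and the forecast of 1.50 Å for C3-H1 is 0.22 Å longer than the calculated value. On the side of the saturated partner the same hydrogen shows C1-H1 measuring 1.48 Å. For this breaking bond, the forecast of 1.27 Å for C1-H1 is 0.21 Å shorter than the calculated value. The other hydrogen, H4, stands between C4 and C7, with C4-H4 measuring 1.28 Å and C7-H4 measuring 1.49 Å. The bond orders describe the same picture: the bond order of C1-H1 at the transition state, 0.35, is smaller than that of C4-H4, 0.55, and the bond order of C7-H4 at the transition state, 0.38, is smaller than that of C3-H1, 0.58. The two carbon-carbon bonds of the ring show a C4-C1 bond order of 1.19 at the transition state and a C7-C3 bond order of 1.33.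

Each bond order can be set against its values in the reactants and in the products. For the transfer of H1, C1-H1 has made 62% of its change in bond order at the transition state, and C3-H1 has made 60% of its change in bond order. For the transfer of H4, C4-H4 has made 41% of its change in bond order, and C7-H4 has made 40% of its change in bond order. Of the two breaking bonds, C1-H1 is further along than C4-H4 at the transition state. The forecaster's guess that C4 would release H4 the more readily therefore does not hold. Among the two forming bonds, at the transition state, C7-H4 is less advanced than C3-H1. The spread among the changes is condensed in a synchronicity of 0.86 at the transition state. Over the whole set, the four forming and breaking bonds have made 51% of their change in bond order on average at the transition state. Regarding the position of the saddle point between the two sides, the blind forecast that the transition state would be early does not hold: the saddle point is central.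

The energies come next. The data set assigns the step a reaction energy of -8.8 kcal/mol. The back reaction has a 54.0 kcal/mol reverse barrier above the separate products. In the forward direction the calculation finds a barrier above the separate reactants that comes to 45.3 kcal/mol; the blind forecast of 36.0 kcal/mol for the barrier lies 9.3 kcal/mol under the calculated value. A second calculation, at the more reliable ωB97M-V/def2-TZVP//B3LYP-D3(BJ)/def2-SVP and with each molecule at its lowest located minimum, gives this step a forward barrier of 53.1 kcal/mol.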